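`Fc1ccc([C:5]([CH:4]=[CH2:3])=[CH2:2])cc1.FC[CH:8]=[O:1]`

Note to self on the ring: at the saddle point the reacting atoms form a ring of six, with C2, C5, C4 and C3 from the diene and C8 and O1 from the heterodienophile, in `Fc1ccc([C:5]([CH:4]=[CH2:3])=[CH2:2])cc1.FC[CH:8]=[O:1]>>FC[C@@H:8]1[CH2:2][C:5](c2ccc(F)cc2)=[CH:4][CH2:3][O:1]1`. As drawn, from left to right, this step is a hetero-Diels-Alder reaction of a diene with a heterodienophile. The transition state is the endo one.

Reading the drawing: C5 carries the fluorophenyl ring and C8 carries the fluoromethyl group. Two new bonds close the product ring: C2-C8 forms, and C3-O1 forms. C8-O1 drops to a single bond, C2-C5 drops to a single bond, C4-C3 drops to a single bond, and C5-C4 rises to a double bond.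

The saddle point and the minima on both sides were optimised at B3LYP-D3(BJ)/def2-SVP. Every other level here is a single point on those geometries. So, the open questions. How high is the barrier at the geometry's own level? What do the other levels give on those structures? And what reaction energy comes with each?

The setting, unless another is named: electronic energy, B3LYP-D3(BJ)/def2-SVP, the gas phase, with a barrier measured from the separated molecules. For the geometry's own level, the calculation has an 11.5 kcal/mol barrier above the separated molecules, in electronic energy at B3LYP-D3(BJ)/def2-SVP in the gas phase. Changing the basis set brings a 10.7 kcal/mol barrier above the separated molecules, in electronic energy at B3LYP-D3(BJ)/6-31G(d)//B3LYP-D3(BJ)/def2-SVP in the gas phase. Back on the original basis set, the next level carries a 19.1 kcal/mol barrier above the separated molecules, in electronic energy at B3LYP/def2-SVP//B3LYP-D3(BJ)/def2-SVP in the gas phase. A change of functional on that basis set yields a 16.0 kcal/mol barrier above the separated molecules, in electronic energy at ωB97X-D/def2-SVP//B3LYP-D3(BJ)/def2-SVP in the gas phase. That functional with the remaining basis set comes to a 20.5 kcal/mol barrier above the separated molecules, in electronic energy at ωB97X-D/def2-TZVP//B3LYP-D3(BJ)/def2-SVP in the gas phase.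

Now the reaction energies, in the same order. The geometry's own level comes with a reaction energy of -32.6 kcal/mol between the separate, relaxed molecules of the two sides, in electronic energy at B3LYP-D3(BJ)/def2-SVP in the gas phase. Its partner on the other basis set has a reaction energy of -32.1 kcal/mol between the separate, relaxed molecules of the two sides, in electronic energy at B3LYP-D3(BJ)/6-31G(d)//B3LYP-D3(BJ)/def2-SVP in the gas phase. The next entry is a reaction energy of -27.6 kcal/mol between the separate, relaxed molecules of the two sides, in electronic energy at B3LYP/def2-SVP//B3LYP-D3(BJ)/def2-SVP in the gas phase. After that comes a reaction energy of -37.4 kcal/mol between the separate, relaxed molecules of the two sides, in electronic energy at ωB97X-D/def2-SVP//B3LYP-D3(BJ)/def2-SVP in the gas phase. The final entry is a reaction energy of -30.3 kcal/mol between the separate, relaxed molecules of the two sides, in electronic energy at ωB97X-D/def2-TZVP//B3LYP-D3(BJ)/def2-SVP in the gas phase.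

Next, each barrier against the geometry's own level, again in the same order. The basis set change comes up to begin with: going from B3LYP-D3(BJ)/def2-SVP to B3LYP-D3(BJ)/6-31G(d)//B3LYP-D3(BJ)/def2-SVP, in electronic energy in the gas phase, moves the barrier, counted from the separated molecules, by 0.8 kcal/mol: the two values count as about the same. For the next level on the original basis set, going from B3LYP-D3(BJ)/def2-SVP to B3LYP/def2-SVP//B3LYP-D3(BJ)/def2-SVP, in electronic energy in the gas phase, raises the barrier, counted from the separated molecules, by 7.6 kcal/mol. With the change of functional, going from B3LYP-D3(BJ)/def2-SVP to ωB97X-D/def2-SVP//B3LYP-D3(BJ)/def2-SVP, in electronic energy in the gas phase, raises the barrier, counted from the separated molecules, by 4.5 kcal/mol. And for the final level, going from B3LYP-D3(BJ)/def2-SVP to ωB97X-D/def2-TZVP//B3LYP-D3(BJ)/def2-SVP, in electronic energy in the gas phase, raises the barrier, counted from the separated molecules, by 9.0 kcal/mol.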